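`C[C:9]1=[C:5](c2cccc(F)c2)[C@@H:4]2CC[C@H:8]1[C:7]2=[O:6]>>C[C:9]1=[CH:8]CC[CH:4]=[C:5]1c1cccc(F)c1.[C-:7]#[O+:6]`

`C[C:9]1=[C:5](C2CC2)[C@@H:4]2CC[C@H:8]1[C:7]2=[O:6]>>C[C:9]1=[CH:8]CC[CH:4]=[C:5]1C1CC1.[C-:7]#[O+:6]`

Read from left to right, both reactions drawn here are of one class: each is a cheletropic loss of carbon monoxide from a cyclic ketone to a diene.

One thing changes between the two drawings: the 3-fluorophenyl member carries a 3-fluorophenyl ring on C5, and the cyclopropyl member carries a cyclopropyl ring on that same atom. Everything else in the two reactants is drawn alike. Each reactant is a bicyclic ketone: a six-membered carbon ring with a one-carbon carbonyl bridge across it, one ring double bond and two ring methylene groups. The atom labels mean the same in both. C7 is the carbonyl carbon, with O6 on it. C4 and C8 are the bridgeheads, each bonded to C7. C5 and C9 are the two alkene carbons; C5 is bonded to C4, C9 is bonded to C8, and C9 bears a methyl group.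

Two bonds break, C4-C7 and C8-C7, and no bond forms between atoms that were apart. The bridge leaves as carbon monoxide, with C7 and O6 drawn triply bonded. In the ring, C4-C5 rises to a double bond, C9-C8 rises to a double bond, and C5-C9 drops to a single bond. The other product is a cyclohexadiene with its diene running through C4, C5, C9 and C8, still bearing the methyl group on C9 and the varied group on C5.

No bond to C5 breaks or forms as drawn, though its two ring bonds to C4 and C9 change order. C5 stands next to C4, one end of a breaking bond.

Each structure is the one optimised at B3LYP-D3(BJ)/def2-SVP, whatever the level of its energy; no lower barrier is named where the two lie within 1.0 kcal/mol; a barrier means, for both members, the height above the reactant at its lowest located minimum; the numbers compared are electronic energies in the gas phase.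

At B3LYP-D3(BJ)/def2-SVP one finds a barrier of 36.5 kcal/mol for the 3-fluorophenyl member and of 37.0 kcal/mol for the cyclopropyl member; at 0.5 kcal/mol apart the two are too close to call.

At ωB97M-V/def2-TZVP the barrier is 39.3 kcal/mol for the 3-fluorophenyl member and 40.8 kcal/mol for the cyclopropyl member: the two lie 1.5 kcal/mol apart, and the 3-fluorophenyl member has the lower barrier.

The barriers move by +2.8 kcal/mol for the 3-fluorophenyl member and by +3.8 kcal/mol for the cyclopropyl member between B3LYP-D3(BJ)/def2-SVP and ωB97M-V/def2-TZVP; with its sign, as the cyclopropyl member's barrier less the 3-fluorophenyl member's, the gap reads +0.5 kcal/mol and then +1.5 kcal/mol: a move of 1.0 kcal/mol.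

Taking the counted pairs of the class together, 320 pairs of 264 reactions, a gap moves by 0.4 kcal/mol in the median where a barrier moves by 2.5 kcal/mol (sizes alone), and by 0.8 kcal/mol or less in eight pairs of ten; among the 131 pairs with a called gap at B3LYP-D3(BJ)/def2-SVP the order is the same at ωB97M-V/def2-TZVP for 107, the other way round for none and too close to call for 24; this pair is one of those counted.

Turning to a further pair of the class, the gap at B3LYP-D3(BJ)/def2-SVP carries over to ωB97M-V/def2-TZVP as it is, within 0.8 kcal/mol in eight cases of ten; against a gap's 0.4 kcal/mol, a barrier's own median move is 2.5 kcal/mol: twice as much or more; how true either level is lies outside these numbers.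

Here the gap moves by 1.0 kcal/mol and so lies beyond the 0.8 kcal/mol that eight of ten keep; at B3LYP-D3(BJ)/def2-SVP the two are too close to call; at ωB97M-V/def2-TZVP the 3-fluorophenyl member has the lower barrier.

How often such an estimate holds was counted on some computed cases of the class; for further cases it may hold less often.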